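`C[CH2:3][N:8]1C[CH2:5]1`

What does the barrier of this step come to under two kinds of calculation, and what do I allow for on a next step of its kind?

Start from the drawing, where an ethyl group sits on N8, the nitrogen of a three-membered ring: `C[CH2:3][N:8]1C[CH2:5]1>>C[CH-:3][N+:8]1=[CH:5]C1.[H][H]`. In this step, as in every member of its class, a hydrogen-hydrogen bond forms, two carbon-hydrogen bonds break and a carbon-nitrogen single bond becomes a double bond; the members are steps that start from one molecule, all from two public data sets and recomputed here. The class takes in which changing bonds share an atom and leaves out all else in a structure; in size the members go up to 7 non-hydrogen atoms.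

Let us take the reactant atom by atom. C3 is the methylene carbon of the ethyl group: it carries the methyl group, two hydrogens, one of them H3, and its bond to N8. N8 has three carbon neighbours: C3, C5 and the unlabelled ring methylene. C5 is a ring methylene carbon, bonded to N8 and to that unlabelled carbon, and it carries two hydrogens, one of them H5. The reacting hydrogens therefore stand on the two carbons on either side of N8, one outside the ring and one inside it.

In the step, C3-H3 and C5-H5 break and H3-H5 forms, which gives dihydrogen, `[H][H]`. The other product is `C[CH-:3][N+:8]1=[CH:5]C1`: N8 bears a positive charge and a double bond to the ring carbon C5, which has one hydrogen, and C3 bears a negative charge and one hydrogen.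

Counted from the minimum at the reactant end of the path: electronic energies, gas phase, geometries from B3LYP-D3(BJ)/def2-SVP throughout. +0.2 kcal/mol: by so much this step's barrier moves from M06-2X/def2-TZVP, 89.0 kcal/mol, to ωB97M-V/def2-TZVP, 89.2 kcal/mol. The 49 steps of its class computed alike show +0.1 kcal/mol in the median for that change, eight of ten between -0.5 kcal/mol and +0.5 kcal/mol: this step lies inside that span. A small median move, +0.1 kcal/mol: the allowance is what to mind; for a next step of this class computed alike, add the class's median to its barrier at M06-2X/def2-TZVP and allow 0.6 kcal/mol either way for the barrier at ωB97M-V/def2-TZVP: in the class itself that held for eight of ten or more of the steps. If nothing is added, this step's barrier at M06-2X/def2-TZVP is 0.2 kcal/mol off the one at ωB97M-V/def2-TZVP; once the median is added the distance is 0.1 kcal/mol (the sum: 89.1 kcal/mol): within the allowance. This step is one of the 49 steps counted.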